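What could the forecaster see, and what was hidden from it? It saw the open chain `C/[C:4](N)=[CH:7]/[CH:8]=[C:6](\C)N`, the ring `C[C:4]1(N)[CH:7]=[CH:8][C:6]1(C)N`, and the list of bonds that change. It saw no length, no bond order and no energy of the calculation.

The structures themselves say this much. C4 and C6 are the two ends of a chain of four carbons, and each end carries one methyl group and one amino group. C6-C4 forms, so a ring of four atoms closes. C4-C7 drops to a single bond. C6-C8 drops to a single bond. C8-C7 rises to a double bond. Nothing is cleaved.

How high would the barrier be? The forecaster reasoned that a conjugated chain would be traded for a small ring, so the closure should cost energy. It reasoned that the amino groups would lose their conjugation with the chain once C4 and C6 become saturated, and that this loss should add to the barrier. It expected a further penalty from one amino group and one methyl group meeting as the ends approach.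

How far apart would the ends stand at the top? The forecaster thought that ends carrying four substituents would need a less close approach than bare ends would.

Where on the way would the top lie? The forecaster pictured the new bond about midway between a nonbonded separation and a full single bond, and it pictured the end carbons as only partly pyramidal. It therefore expected a central transition state.

Now to what has to be known, one item at a time. Is the stationary point a true saddle, and does the path hold anything else? The calculation gives a single imaginary frequency of 409i cm-1, and the path has a single stage.

What is the distance between the ends? The calculation places C6-C4 at 2.20 Å at the transition state, to be set beside C6-C4 at 1.62 Å at the product end of the path.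

A distance alone does not tell how much bond there is, and for that a convention is needed: by bond order is meant the Wiberg bond order in the IAO basis, by charge the IAO charge, at B3LYP-D3(BJ)/def2-SVP. With it the calculation finds a bond order of 0.42 for C6-C4 at the transition state, and C6-C4 has covered 45% of the way to its product bond order. Around the ring it finds a bond order of 1.22 for C6-C8, a bond order of 1.24 for C4-C7 and a bond order of 1.62 for C8-C7.

Does charge move between the ends on the way up? The calculation puts 0.11 e on C6 at the reactant end of the path and 0.12 e on C4. At the saddle it puts 0.12 e on C6 at the transition state and 0.10 e on C4.

The energies come next, and they too need a convention: barriers are counted from the minimum at the reactant end of the path; unless something else is named they are given in electronic energy, in the gas phase, at M06-2X/def2-TZVP//B3LYP-D3(BJ)/def2-SVP. For the whole step the calculation gives a reaction energy of 20.7 kcal/mol in electronic energy between the minima at the two ends of the path at M06-2X/def2-TZVP//B3LYP-D3(BJ)/def2-SVP in the gas phase. For the climb it gives a 49.4 kcal/mol barrier in electronic energy above the minimum at the reactant end of the path at M06-2X/def2-TZVP//B3LYP-D3(BJ)/def2-SVP in the gas phase.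

The guesses can now be taken one by one. On the distance between the ends: the blind forecast of 2.15 Å for C6-C4 at the transition state came out 0.05 Å too short, which counts as a hit. On the place of the top along the way: the blind forecast that the transition state would be central holds: this is a central transition state. On the height of the climb: the blind forecast of 39.0 kcal/mol for the barrier in electronic energy above the minimum at the reactant end of the path at M06-2X/def2-TZVP//B3LYP-D3(BJ)/def2-SVP in the gas phase came out 10.4 kcal/mol too low.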